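Question: which bonds does the step `CC(C)/[C:9](=[C:8](\C)[N-:7][N+:3]#[C:4]C)[CH3:1]>>CC(C)[C:9](/[C:8](C)=[N:7]\[N:3]=[CH:4]\C)=[CH2:1]` change, and what margin belongs to a further step of its class?

In the reactant, C1 is a methyl carbon on C9, and C9 also bears an isopropyl group and is double-bonded to C8. C8 carries a methyl group and N7; N7 is joined to N3, and N3 is triple-bonded to C4, which bears a methyl group.

As drawn, from left to right, this step is a [1,6] shift of hydrogen from a methyl group, cis to the dipole on the far carbon of the vinyl group, to the nitrile carbon of an N-vinyl nitrile imine, giving an azine. This shift is one of two rival steps of this nitrile imine, and this calculation does not show it to beat the other, ring closure to a 4H-pyrazole.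

The nitrile imine is neutral overall, with a formal negative charge on N7 and a formal positive charge on N3. The azine carries no formal charge. H1-C4 is the new bond and H1-C1 is lost: H1 passes from C1 to C4, the two ends of the chain C1, C9, C8, N7, N3, C4. C1 holds three hydrogens in the reactant and two in the product, where it is a methylene end; C4 holds none in the reactant and the former H1 in the product. C1-C9 rises to a double bond. C8-N7 rises to a double bond. C9-C8 drops to a single bond. N3-C4 is drawn triple in the reactant and double in the product.

Electronic energies in the gas phase are used throughout; the two levels differ in how the energy is computed, not in the structures: the geometries are those of B3LYP-D3(BJ)/def2-SVP; each reaction energy is taken between the reactant and the product, each at its lowest located minimum. The reaction energy of this step is -20.1 kcal/mol at B3LYP-D3(BJ)/def2-SVP, -28.7 kcal/mol at ωB97M-V/def2-TZVP: the reaction energy shifts by -8.6 kcal/mol. For this class (99 counted steps), the same change of level shifts the reaction energy by -7.2 kcal/mol in the median, by -8.6 kcal/mol to -5.9 kcal/mol in eight of ten; this step is among those counted and lies at the lower end of that span. With a further step of this class in hand, take 7.2 kcal/mol off the value at B3LYP-D3(BJ)/def2-SVP, and the result estimates that step's reaction energy at ωB97M-V/def2-TZVP, allowing 1.4 kcal/mol, that span's farthest reach from its median; the margin tells how well the one level can stand in for the other in this class, not how accurate either is. For this step the rule yields -20.1 kcal/mol less 7.2 kcal/mol, that is -27.3 kcal/mol, against -28.7 kcal/mol at ωB97M-V/def2-TZVP; the two values lie 1.4 kcal/mol apart, inside the margin; taken over unchanged, the value at B3LYP-D3(BJ)/def2-SVP would lie 8.6 kcal/mol from the one at ωB97M-V/def2-TZVP.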